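How high is the barrier when this amide bond turns? We start at the board with the drawing.

`[NH:1]([c:3]1c(Cc2nnc(S)n2N)c2CCCCc2s1)[C:5]([CH2:4][Cl:2])=[O:7]`

The moving part is C5-N1, the bond joining the carbonyl carbon of the chloroacetyl group to N1, which also carries H1 and the thiophene carbon C3. On the neighbouring ring carbon sits a methylene link to a triazole ring, and a saturated ring is fused onto the thiophene. No bond forms or breaks: this is a rotation around the carbon-nitrogen bond of an N-aryl amide. The side of O7 is held by H1 at the start and by C3 at the end. Behind geometries and energies stands a neural network potential, OrbMol v2.

A forecaster worked beforehand from the drawing, the type of step and a note on the start, with no number in hand. The forecaster reasoned that turning the amide bond broke the donation of the nitrogen lone pair into the carbonyl, and that the start, with the thiophene ring beside the chloromethyl group, was the less favoured form of a secondary amide. The motion looked downhill, as the ring left the chloromethyl group and the ring sulfur found an attractive contact with O7, though a contact between H1 and the triazole at the start trimmed the gain. The forecaster then weighed the sharing of the lone pair with the electron-rich thiophene, which lowered the barrier, against the electron-withdrawing chloroacetyl group, which pushed the other way. Starting from the higher form, the climb seemed shorter than the one an anilide faced from its stable form. At the saddle the lone pair was pictured as decoupled from the carbonyl, with the axis stretched.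

We take the energies first. Values are gas-phase electronic energy, measured from the starting minimum. The path crosses a saddle point 14.0 kcal/mol above the start. The path was followed from one initial conformer. On the barrier the forecaster gave 13.5 kcal/mol, which is 0.5 kcal/mol too low. Counted from the start, the final form is 3.8 kcal/mol lower, which leaves a barrier of 17.8 kcal/mol for the way back. The forecast of -5.0 kcal/mol for the end minus the start ended up 1.2 kcal/mol too low.

Now we follow the atoms along the path. C5-N1 goes from 1.37 Å through 1.44 Å in the transition structure to 1.36 Å. For the axis at the transition state the guess, 1.44 Å, equals what was computed. Next we watch the atoms around the axis. The angle sum at N1 reads about 340° in the transition state, against 358° at the start and 359° at the end. C5-O7 passes from 1.21 Å at the start to 1.19 Å in the transition state and to 1.21 Å at the end. We put the torsions on the board. At the start the torsion O7-C5-N1-H1 is about 5°, at the saddle point 67°, at the end about 170°. At the start the torsion angle O7-C5-N1-C3 is about 170°, at the transition state -66°, at the end about 5°. Now the picture of the top comes together. At the saddle point both groups on N1 lean toward O7, one on each face of the carbonyl plane. The motion reaches past the axis. C3-N1 turns as well on the way. The group joined through C5-C4 turns as well, and at the start the torsion N1-C5-C4-Cl2 is about -90°, at the saddle point -179°, at the end about 155°.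

We close with the limits of this path. Just one of the two paths over the top was computed. We also note where these numbers stand. OrbMol v2 approximates ωB97M-V with def2-TZVPD.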